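In `COCC[S:5][O:2][CH2:4][C:1]#[CH:3]>>COCC[S@@:5]([CH:3]=[C:1]=[CH2:4])=[O:2]`, the bond to make is C3-S5 and the bond to break is C4-O2. The step drawn here, read from left to right, is a [2,3]-sigmatropic rearrangement of a propargylic sulfenate to an allenyl sulfoxide.

What do you have on the left? Read the molecule from its methyl end: you pass a methoxy oxygen, then two methylene carbons, and then you arrive at S5. This sulfur has two single bonds, one to the methoxyethyl group and one to O2. O2 is the link to the propargylic part, with single bonds to S5 and to the methylene carbon C4. C4 is joined to C1, and C1 is triply bonded to C3, the terminal alkyne carbon, which bears one hydrogen.

Which atoms take part? Count them off: C1, C3, C4, O2 and S5. At the saddle point, these reacting atoms form a ring of five atoms. The methoxyethyl group stays on S5 on both sides of the arrow, and none of its bonds changes.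

And what is new on the right? C3-S5 is the new bond, so the sulfur now sits on the carbon that ended the alkyne. O2 has lost C4 and is bonded to S5 alone, as O2-S5 rises to a double bond. C1-C4 rises to a double bond, and C3-C1 drops to a double bond, which gives you an allene: C1 at its centre, C3 bearing S5 and one hydrogen, and C4 as a methylene end with two hydrogens. S5 now bears O2, C3 and the methoxyethyl group, and it is drawn with a defined configuration.

Both barriers count from the reactant at its lowest located minimum, at B3LYP-D3(BJ)/def2-SVP in the gas phase, with geometries and harmonic frequencies of that level; in this class one molecule passes through the saddle point. Added here is the change in zero-point energy, the energy that a molecule's vibrations keep even at absolute zero. This reaction's barrier: 22.8 kcal/mol in electronic energy, 21.6 kcal/mol with zero-point energy; the correction is -1.2 kcal/mol. 66 reactions counted for the class: a median correction of -1.5 kcal/mol, four in five between -1.8 kcal/mol and -1.3 kcal/mol. Taking 1.5 kcal/mol off the electronic barrier of each of these reactions gave the one with zero-point energy to within 0.3 kcal/mol in at least four cases in five: the margin to keep. For this reaction the median correction gives 21.3 kcal/mol, the computed barrier 21.6 kcal/mol: a gap of 0.3 kcal/mol, inside the margin.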